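How far along its path does the saddle point of this step lie, and where does that place the step among the steps of its class?

The step as drawn is `CC(C)(C)[C:5]#[N+:6][N-:2][C:3](C)=[O:8]>>CC(C)(C)[c:5]1[o:8][c:3](C)[n:2][n:6]1`. A tert-butyl group sits on C5, which has one other neighbour, N6. N6 carries the formal positive charge and is bonded to C5 and N2, with no substituent of its own. N2 carries the formal negative charge and links N6 to C3. C3 bears a methyl group and a double bond to O8, so these make up an acetyl group on N2. O8 has one neighbour in the reactant, C3. The reacting atoms thus form an open chain, C5, N6, N2, C3, O8, with the tert-butyl group at one end and the oxygen at the other.

The product has a five-membered ring and no formal charges. Its ring runs from C5 through O8, C3, N2 and N6 back to C5. The tert-butyl group remains on C5 and the methyl group on C3. Nothing enters or leaves, and reactant and product are isomers.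

As drawn, from left to right, this step is a ring closure of an N-acyl nitrile imine to a 1,3,4-oxadiazole.

One bond forms. C5-O8 closes the ring, joining the oxygen of the acetyl group to the carbon that carries the tert-butyl group. No bond breaks as drawn, and the remaining changes are changes of order. C3-O8 drops to a single bond, and O8 ends as the ring atom bonded to both C3 and C5. N2-C3, a single bond in the reactant, rises to a double bond in the drawn product. C5-N6 goes from the triple bond of the reactant to a double bond of the ring. The formal charges on N6 and N2 are gone in the product. The bonds to the tert-butyl group and to the methyl group are drawn alike on both sides.

Counted from the minimum at the reactant end of the path, the energies are electronic, at B3LYP-D3(BJ)/def2-SVP in the gas phase; how far a bond has come is measured by the share made of its change in Wiberg bond order from end to end of the path. 4.9 kcal/mol up to the saddle point, -33.3 kcal/mol from end to end of the path. At the saddle point C5-O8 measures 2.38 Å (bond order 0.18). At the saddle point the forming bond has come 13% of its way; its class, 44 steps computed alike, has a median of 16%, with eight of ten from 16% to 17%: this step lies under the lower end of that span. Of these steps the half with a reaction energy of -31.9 kcal/mol or under has its saddle points at a median of 16%, the other half at 17%: within a point of each other: in this class the two halves do not part; this step is of the more downhill half. Three classes computed alike, in the order of their median reaction energies, each with that median and with the median of how far the bonds have come at its saddle points: this step's own class, 44 steps: -31.9 kcal/mol, 16%; 327 steps of the kind a retro-Diels-Alder loss of dinitrogen from a 3,6-dihydropyridazine to a diene: -31.5 kcal/mol, 39%; 215 steps of the kind a loss of dinitrogen from a 2,5-disubstituted tetrazole to a nitrile imine: +18.9 kcal/mol, 68%. A next step of this step's class has one point to allow for around the class's median: eight of ten or more of its steps keep within that. B3LYP-D3(BJ)/def2-SVP puts this step's reaction energy too high: on the same geometries ωB97M-V/def2-TZVP gives -40.8 kcal/mol. At ωB97M-V/def2-TZVP the median reaction energy for this step's class would be about -41 kcal/mol in place of -31.9 kcal/mol.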